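Note to self: start at the reactant end of the path, where every bond is still as drawn on the left: `CCC(C)=[C:2]=[O:7].O=[C:4]=[CH:9]C(F)(F)F>>CC/C(C)=[C:2]1/[O:7][C:4](=O)[C@H:9]1C(F)(F)F`. As drawn, from left to right, this step is a [2+2] cycloaddition of two ketenes to a 4-alkylidene beta-lactone (the diketene type).

Take the two ketenes one at a time. In the one on the left of the plus sign the chain runs from an unlabelled carbon to C2 to O7, with a double bond on each side of C2. That unlabelled carbon bears an ethyl group and a methyl group. C2 itself carries no substituent: its only neighbours are that carbon and O7. So the substituents on this partner stand one atom out from the reacting carbon.

The other ketene runs from an unlabelled oxygen to C4 to C9, again with double bonds on both sides of the central carbon. Here C9 bears one hydrogen and a trifluoromethyl group, so the substituents stand directly on a reacting atom. C4 carries its oxygen and C9, and nothing else.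

Now the bookkeeping between the two molecules. Two bonds form. C9 joins C2, and C9-C2 is a new carbon-carbon bond linking the two partners. C4 joins O7, and C4-O7 is a new carbon-oxygen bond, also linking the two partners. Nothing breaks outright: C9-C4 drops to a single bond, and C2-O7 drops to a single bond. The other two double bonds stay double. C2 keeps its double bond to the carbon with the ethyl and methyl groups, and C4 keeps its double bond to the unlabelled oxygen.

The product holds a four-membered ring. Going round it, the atoms are C2, O7, C4 and C9, and then back to C2. O7 is the ring oxygen, bonded to C2 and C4. C4 is the carbonyl carbon of the lactone. C2 carries the alkylidene double bond, which stands outside the ring. C9 is the ring carbon with the hydrogen and the trifluoromethyl group, and it is drawn as a stereocentre.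

Questions to keep in mind for the path: how far have C9-C2 and C4-O7 come at the saddle point, and where does this step stand among its class?

A bond's progress is the share made of its change in Wiberg bond order from end to end of the path; the energies, electronic, in the gas phase, at B3LYP-D3(BJ)/def2-SVP, count from the complex of the two partners. The step has a barrier of 29.9 kcal/mol and a reaction energy of -27.1 kcal/mol. At the saddle point C9-C2 measures 1.60 Å (bond order 0.77) and C4-O7 measures 2.46 Å (bond order 0.16). At the saddle point the two forming bonds have come 47% of their way on the mean; its class, 251 steps computed alike, has a median of 33%, with eight of ten from 26% to 44%: this step lies over the upper end of that span. Of these steps the half with a reaction energy of -30.8 kcal/mol or under has its saddle points at a median of 28%, the other half at 39%: in this class the bonds have come less far at the saddle points of the more downhill steps; this step is of the less downhill half. Beside two other classes computed alike, from the most downhill on, each with its median reaction energy and the median of how far the bonds have come at its saddle points: an intramolecular Diels-Alder reaction, 166 steps: -36.3 kcal/mol, 35%; this step's class, 251 steps: -30.8 kcal/mol, 33%; a 1,3-dipolar cycloaddition of nitrous oxide to an alkene, 71 steps: +0.9 kcal/mol, 42%. In 97 of every 100 steps of this step's class the bond that stands in C9-C2's place is further along at the saddle point than the one in C4-O7's, in 0 the other way round; in 3 the two are level or no call can be made; in this step C9-C2 is the further along. On a next step of this step's class allow for 11 points to either side of the class's median: eight of ten or more of its steps lie within that; less far the more downhill that next step is. At the more reliable ωB97M-V/def2-TZVP the median reaction energy for the 1,3-dipolar cycloaddition of nitrous oxide to an alkene would be about -5 kcal/mol in place of +0.9 kcal/mol, so over half of the steps counted for it are downhill, not uphill.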